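`COC(=O)[C:6]#[N+:3][S-:8].CC(C)(C)[C:9]#[CH:7]`

Student: How do I read this step, from the two starting molecules to the ring?

Tutor: Start with the bonds that have to be made: C6-C7 and S8-C9, both new in `COC(=O)[C:6]#[N+:3][S-:8].CC(C)(C)[C:9]#[CH:7]>>COC(=O)[c:6]1[n:3][s:8][c:9](C(C)(C)C)[cH:7]1`. No bond breaks. Now take the left side atom by atom. In `COC(=O)[C:6]#[N+:3][S-:8]` a chain of three atoms runs from C6 through N3 to S8. C6 carries the ester group and is joined to N3 by a triple bond, N3 has a positive formal charge, and S8, at the end of the chain, has a negative one. In `CC(C)(C)[C:9]#[CH:7]` the tert-butyl group stands on C9, a triple bond joins C9 to C7, and C7 carries a hydrogen. Now pair the atoms up: C6 has to meet C7, and S8 has to meet C9.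

The product `COC(=O)[c:6]1[cH:7][c:9](C(C)(C)C)[s:8][n:3]1` holds a five-membered ring. Walk round it and you pass C6, N3, S8, C9 and C7, then come back to C6. The ester group is still on C6, the tert-butyl group is still on C9, and the hydrogen is still on C7, which lies between C6 and C9. C6-N3 and C7-C9 are triple bonds on the left and ring bonds on the right. As drawn, from left to right, this step is a 1,3-dipolar cycloaddition of a nitrile sulfide to an alkyne.

With the structures read, we can follow the path. Unless something else is named, an energy here is an electronic energy at B3LYP-D3(BJ)/def2-SVP in the gas phase, and a barrier is counted from the complex of the two partners. The charges are IAO charges and the bond orders are of Wiberg's kind, in the IAO basis. Along the path the bonds change in one stage.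

Where does the transition state lie? The transition state lies at 17% of the stretch of the path in which the bonds change, and judged by how far the bond changes have come, the transition state is early.

How high does it stand? The calculation finds a 9.0 kcal/mol barrier in electronic energy above the complex of the two partners at B3LYP-D3(BJ)/def2-SVP in the gas phase. Beside it stands a 12.2 kcal/mol barrier in electronic energy above the complex of the two partners at ωB97M-V/def2-TZVP//B3LYP-D3(BJ)/def2-SVP in the gas phase.

What do C6-C7 and S8-C9 look like on the path from here? 25% into the stretch of the path in which the bonds change, the electronic energy at B3LYP-D3(BJ)/def2-SVP in the gas phase stands at 7.6 kcal/mol above the complex of the two partners; C6-C7 is 2.05 Å long (bond order 0.42), S8-C9 is 3.04 Å long (0.25).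

Stay with the same two atom pairs, C6 with C7 and S8 with C9, and look again. 75% into that stretch the energy stands at -43.3 kcal/mol; C6-C7 is 1.49 Å long (bond order 1.09), S8-C9 is 2.29 Å long (0.86).

At 75% of that stretch the path is not yet at its end: the energy there lies 36.2 kcal/mol above the minimum at the product end of the path. The step has a reaction energy in electronic energy between the minima at the two ends of the path at B3LYP-D3(BJ)/def2-SVP in the gas phase that comes to -79.5 kcal/mol. On the same geometries the more reliable ωB97M-V/def2-TZVP gives this step a reaction energy of -89.3 kcal/mol.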